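I read the drawing first: `O=[C:4]=[C:3](F)F.Clc1ccccc1C[C:7]#[CH:8]>>O=[C:4]1[C:3](F)(F)[CH:8]=[C:7]1Cc1ccccc1Cl`. C3 carries two fluorine atoms and sits next to C4. C4 holds the oxygen. C8 carries the hydrogen at the end of the alkyne. C7 carries a methylene group, and that methylene leads to a benzene ring with a chlorine on the neighbouring ring carbon. As drawn, from left to right, this step is a [2+2] cycloaddition of a ketene with an alkyne to a cyclobutenone. Two bonds form, C3-C8 and C4-C7. C3-C4 drops to a single bond. C7-C8 goes from triple to double as drawn. The product holds a four-membered ring.

Now I ask what the climb to this saddle point costs. There is one saddle point, and I can quote it in several ways. Which kind of energy do I mean? From which zero do I count? I settle the convention now: energies are given in electronic energy at ωB97M-V/def2-TZVP//B3LYP-D3(BJ)/def2-SVP in the gas phase and a barrier is counted from the separated molecules, unless something else is named. I begin with the bare electronic energy, and the calculation gives this step a barrier that comes to 6.7 kcal/mol above the separated molecules, in electronic energy at ωB97M-V/def2-TZVP//B3LYP-D3(BJ)/def2-SVP in the gas phase. Next I add the zero-point energy and write down a barrier that comes to 7.2 kcal/mol above the separated molecules, in electronic energy with zero-point energy at ωB97M-V/def2-TZVP//B3LYP-D3(BJ)/def2-SVP in the gas phase. Enthalpy is my next stop, with a barrier that comes to 6.9 kcal/mol above the separated molecules, in enthalpy at ωB97M-V/def2-TZVP//B3LYP-D3(BJ)/def2-SVP in the gas phase. Free energy comes after that, and I note a barrier that comes to 18.9 kcal/mol above the separated molecules, in free energy (harmonic, 1 atm) at ωB97M-V/def2-TZVP//B3LYP-D3(BJ)/def2-SVP in the gas phase. I keep the pressure and swap the treatment of the low modes, which leaves me with a barrier that comes to 20.4 kcal/mol above the separated molecules, in free energy (low modes after Grimme, 1 atm) at ωB97M-V/def2-TZVP//B3LYP-D3(BJ)/def2-SVP in the gas phase.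

Now the standard state. A standard state is the reference concentration or pressure at which each species is taken, and for a dissolved species that reference is a fixed molar concentration. I move to that reference with the harmonic treatment, and the step carries a barrier that comes to 17.0 kcal/mol above the separated molecules, in free energy (harmonic, 1 M) at ωB97M-V/def2-TZVP//B3LYP-D3(BJ)/def2-SVP in the gas phase. With the low modes treated after Grimme again, I note a barrier that comes to 18.5 kcal/mol above the separated molecules, in free energy (low modes after Grimme, 1 M) at ωB97M-V/def2-TZVP//B3LYP-D3(BJ)/def2-SVP in the gas phase.

So far I have counted from the separated molecules. The two partners also form a complex, and that gives me a second zero. From it, the step shows a barrier that comes to 11.5 kcal/mol above the complex of the two partners, in electronic energy at ωB97M-V/def2-TZVP//B3LYP-D3(BJ)/def2-SVP in the gas phase. Turning to free energy, this zero carries a barrier that comes to 12.7 kcal/mol above the complex of the two partners, in free energy (harmonic, 1 M) at ωB97M-V/def2-TZVP//B3LYP-D3(BJ)/def2-SVP in the gas phase. I still want the distance between the two zeros. Counted from the complex of the two partners the barrier in electronic energy at B3LYP-D3(BJ)/def2-SVP in the gas phase is 7.2 kcal/mol higher than counted from the separated molecules. One caution: in a basis of this size each partner borrows the other's basis functions once the two are close, which lowers the complex and the transition state by a few kcal/mol against the separated molecules (basis-set superposition). Where does the step lead? I look at the ring product now. The step has a -67.2 kcal/mol reaction energy between the minima at the two ends of the path, in electronic energy at B3LYP-D3(BJ)/def2-SVP in the gas phase. The path shows a -68.8 kcal/mol reaction energy between the minima at the two ends of the path, in electronic energy at ωB97M-V/def2-TZVP//B3LYP-D3(BJ)/def2-SVP in the gas phase.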